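`c1coc(/[CH:5]=[CH:6]/[CH:2]=[CH2:8])c1.FC[CH:3]=[O:7]`

Both reactions start from the same aldehyde, `[O:7]=[CH:3]CF`, and both join its C3 and O7 to the two ends of a chain of four carbons, C8, C2, C6 and C5. The substituted case is drawn as `c1coc(/[CH:5]=[CH:6]/[CH:2]=[CH2:8])c1.FC[CH:3]=[O:7]>>FC[C@H:3]1[CH2:8][CH:2]=[CH:6][C@H:5](c2ccco2)[O:7]1`. Two bonds form in each reaction: C8-C3 and C5-O7. As drawn, C8-C2, C6-C5 and C3-O7 each drop to a single bond, and C2-C6 rises to a double bond. In both, the reacting atoms form a ring of six atoms at the transition state, with an exo shape.

One thing differs: the group on C5, hydrogen in `[CH2:8]=[CH:2][CH:6]=[CH2:5]` and 2-furyl in `[CH2:8]=[CH:2]/[CH:6]=[CH:5]/c1ccco1`. That group sits directly on an atom that gains a bond. C8, at the other end of the chain, carries the same atoms in both.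

How high is the barrier in each member? Unless something else is named, barriers are counted from the separated molecules and given in electronic energy, in the gas phase, at ωB97M-V/def2-TZVP//B3LYP-D3(BJ)/def2-SVP. In the calculation, from the hydrogen member to the 2-furyl member the barrier in electronic energy above the separated molecules at ωB97M-V/def2-TZVP//B3LYP-D3(BJ)/def2-SVP in the gas phase goes down by 1.3 kcal/mol, from 24.0 kcal/mol to 22.7 kcal/mol.

What differs at the transition states? The change sits at C5. The bond to ask about next is C5-O7, and its length is the opening question. C5-O7 at the transition state of the hydrogen member, 2.06 Å, is shorter than that bond at the transition state of the 2-furyl member, 2.25 Å.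

How far has that bond come? By bond order is meant the Wiberg bond order in the IAO basis, at B3LYP-D3(BJ)/def2-SVP. On that scale, the share of its change in bond order that C5-O7 has made at the transition state of the hydrogen member, 34%, is larger than that at the transition state of the 2-furyl member, 24%.

And C8-C3, at the other end of the chain? C8-C3 at the transition state of the hydrogen member, 2.05 Å, is longer than that bond at the transition state of the 2-furyl member, 1.91 Å. In bond order, the share of its change in bond order that C8-C3 has made at the transition state of the hydrogen member, 46%, is smaller than that at the transition state of the 2-furyl member, 53%.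

How do the two new bonds stand to each other in the substituted member? At the transition state of the 2-furyl member, C5-O7 is less advanced than C8-C3.

Where along the path does each saddle point lie? The transition state of the hydrogen member is central, and the transition state of the 2-furyl member is early.

Where does the step end? Both products are six-membered rings with one oxygen, the 2-furyl one drawn as `FC[C@H]1CC=C[C@H](c2ccco2)O1`. For these products, the reaction energy in electronic energy between the separate, relaxed molecules of the two sides at ωB97M-V/def2-TZVP//B3LYP-D3(BJ)/def2-SVP in the gas phase for the 2-furyl member, -26.5 kcal/mol, is higher than that for the hydrogen member, -29.8 kcal/mol.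

Does the C5-O7 distance at the transition state go along with the barrier here?

In this pair the lower barrier in electronic energy above the separated molecules at ωB97M-V/def2-TZVP//B3LYP-D3(BJ)/def2-SVP in the gas phase goes with the longer C5-O7 distance at the transition state.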